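`[CH2:6]=[CH2:8].N#Cc1cccc([C:1](=[O:7])[O:2][OH:10])c1>>[CH2:6]1[CH2:8][O:10]1.N#Cc1cccc([C:1]([OH:7])=[O:2])c1`

`CC(=O)O[CH:8]=[CH2:6].N#Cc1cccc([C:1](=[O:7])[O:2][OH:10])c1>>CC(=O)O[C@H:8]1[CH2:6][O:10]1.N#Cc1cccc([C:1]([OH:7])=[O:2])c1`

The two reactions shown share their class: either one, taken from left to right as drawn, is an epoxidation of an alkene by a peracid (the Prilezhaev reaction).

Both reactions have the same peracid on the left-hand side and the same carboxylic acid on the right-hand side. In the peracid, a benzene ring with a cyano group carries C1, which holds O7 by a double bond and O2 by a single bond; O2 is joined to O10, and O10 bears H10. The partner of the peracid is an alkene with a double bond between C6 and C8: ethene in the hydrogen member, vinyl acetate in the acetoxy member. Opposite it on the right-hand side stands an epoxide, a three-membered ring of C6, C8 and O10: ethylene oxide in the hydrogen member, an epoxide with an acetoxy group on the ring in the acetoxy member. In both members, C6-O10, C8-O10 and H10-O7 are new bonds on the right-hand side, and O10-H10 and O10-O2 are gone. C6-C8 drops to a single bond, C1-O7 drops to a single bond, and O2-C1 rises to a double bond. The one group that is changed stands on C8: a hydrogen atom in the hydrogen member, an acetoxy group in the acetoxy member, bound through its single-bonded oxygen. C8 is an atom whose bonds change, so the group sits directly on such an atom on each side: on an alkene carbon on the left, on an epoxide ring carbon on the right.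

Structures are not part of the comparison: reactants and products are those optimised at B3LYP-D3(BJ)/def2-SVP for both levels; either member's reaction energy is a difference between the separate, relaxed molecules of the two sides: right-hand side less left-hand side; reaction energies are ranked with their signs, the more negative being the lower, and not ranked at 1.0 kcal/mol or less apart; only the level changes; the reaction energies stay electronic and in the gas phase.

At B3LYP-D3(BJ)/def2-SVP, -47.9 kcal/mol is computed as the reaction energy of the hydrogen member, -49.4 kcal/mol as that of the acetoxy member; the acetoxy member's reaction energy is the lower of the two, by 1.5 kcal/mol.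

The hydrogen member's reaction energy at ωB97M-V/def2-TZVP amounts to -49.4 kcal/mol, the acetoxy member's to -51.9 kcal/mol: the acetoxy member is lower in reaction energy by 2.5 kcal/mol.

The difference, the acetoxy member's reaction energy less the hydrogen member's, is what a formal exchange would cost or give: the acetoxy member's reaction forwards together with the hydrogen member's backwards.

On going from B3LYP-D3(BJ)/def2-SVP to ωB97M-V/def2-TZVP the reaction energy of the hydrogen member shifts by -1.5 kcal/mol, the one of the acetoxy member by -2.5 kcal/mol; with its sign, the difference is -1.5 kcal/mol before and -2.5 kcal/mol after the change, 1.0 kcal/mol apart.

Within the class (756 counted pairs from 492 reactions), this change of level shifts a reaction energy by 1.8 kcal/mol and the difference within a pair by 0.2 kcal/mol, median sizes; in eight pairs out of ten the difference changes by at most 0.5 kcal/mol; for the 418 pairs that can be ranked at B3LYP-D3(BJ)/def2-SVP, the ranking at ωB97M-V/def2-TZVP is the same in 390, reversed in none and too close to call in 28; this pair was itself counted for the class.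

For one more pair from the class, carry the difference at B3LYP-D3(BJ)/def2-SVP over unchanged; eight times out of ten the difference at ωB97M-V/def2-TZVP lies within 0.5 kcal/mol of that; the ranking is kept in 390 of 418 ranked pairs; single reaction energies are shifted at least twice as much, 1.8 kcal/mol against 0.2 kcal/mol in the median; what is measured is the change of level, not the error of either level.

This pair: a change of 1.0 kcal/mol in the difference, outside the 0.5 kcal/mol that covers eight pairs in ten; and the acetoxy member keeps the lower reaction energy from B3LYP-D3(BJ)/def2-SVP to ωB97M-V/def2-TZVP.

How often such an estimate holds was counted on some computed cases of the class; for further cases it may hold less often.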